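Question: how does `NC(N)=C(N)CC(=O)O` turn into `NC(N)(O)C1(N)CC1=O`, where on the path does the transition state lie, and how high is the barrier?

Start from the drawing, `N[C:7](N)=[C:5](N)C[C:2](=O)[OH:6]>>N[C:7](N)([OH:6])[C:5]1(N)C[C:2]1=O`. C7 carries two amino groups and is drawn with a double bond to C5. C5 carries a third amino group and a methylene group, and that methylene group leads to C2, the carbon of a carboxylic acid. O6 is the oxygen of the hydroxyl group on C2. In the product C5, the methylene carbon and C2 make a ring of three carbon atoms, C2 keeps its carbonyl oxygen, and the hydroxyl group sits on C7. Three bonds must change as drawn. C2-C5 forms. C7-O6 forms. C2-O6 breaks. The double bond C7-C5 drops to a single bond. The reacting atoms C2, C5, C7 and O6 make a ring of four atoms at the transition state.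

What would one expect from the structures alone? The forecaster pictured C5 attacking the acid carbon C2 as a nucleophile, with the amino groups expected to help. It reasoned that the departure of the hydroxyl group from C2 should belong to the same motion as this attack. The forecaster thought that the hydroxyl group would then have to swing across to C7 in a separate motion. The forecaster concluded that C2-O6 would change before C7-O6, and that the path would show two stages. The forecaster judged the small ketone ring of the product to be costly and the acid carbon to be a poor target for attack. It expected a climb toward a product-like, late transition state with the ring mostly closed, and the barrier it guessed was meant to be a high one.

Now the path itself. Two conventions are needed: unless something else is named, an energy here is an electronic energy at B3LYP-D3(BJ)/def2-SVP in the gas phase, and a barrier is counted from the minimum at the reactant end of the path, and the bond orders are of Wiberg's kind, in the IAO basis.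

The thing to look at on the way up is the distance between C5 and C2, set against the two bonds of O6. The calculation gives that at 24% of the stretch of the path in which the bonds change the electronic energy at B3LYP-D3(BJ)/def2-SVP in the gas phase is 43.2 kcal/mol above the minimum at the reactant end of the path, with C2-C5 at 1.86 Å (bond order 0.32), C7-O6 at 2.40 Å (0.01), C2-O6 at 1.43 Å (0.91).

Where does the transition state lie? The calculation finds that the transition state comes at 61% of the stretch of the path in which the bonds change. On its position: the blind forecast that the transition state would be late holds: judged by how far the bond changes have come, the transition state is late.

How high is it? The calculation gives a 67.4 kcal/mol barrier in electronic energy above the minimum at the reactant end of the path at B3LYP-D3(BJ)/def2-SVP in the gas phase. A second treatment on the same geometry gives a 68.1 kcal/mol barrier in electronic energy above the minimum at the reactant end of the path at ωB97M-V/def2-TZVP//B3LYP-D3(BJ)/def2-SVP in the gas phase. On the height: the blind forecast of 45.0 kcal/mol for the barrier in electronic energy above the minimum at the reactant end of the path at B3LYP-D3(BJ)/def2-SVP in the gas phase came out 22.4 kcal/mol too low.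

Beyond the top, the place to watch is O6 and the carbon atom that holds it. Near the product end, at 98% of the stretch of the path in which the bonds change the electronic energy at B3LYP-D3(BJ)/def2-SVP in the gas phase is 50.1 kcal/mol above the minimum at the reactant end of the path, with C2-C5 at 1.49 Å (bond order 0.90), C7-O6 at 1.50 Å (0.82), C2-O6 at 2.29 Å (0.07).

Do the bonds change one after the other? As for the ring closure and the arrival of the hydroxyl group, along the path C7-O6 lags behind C2-C5. As for the ring closure and the departure of the hydroxyl group, along the path C2-O6 lags behind C2-C5. On the two bonds of O6: the blind forecast that C2-O6 would change before C7-O6 along the path stays open: the calculation does not settle it. On the shape of the path: the forecast that the path would run in two stages does not hold: along the path the bonds change in one stage.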